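The bonds to be made and broken can be read off the labelled atoms of `C=[C:1](N)[CH2:7]/[C:9](C)=[N:6]/C>>C=[C:1](N)[N:6](C)[C:9](C)=[CH2:7]`. The class of this step gathers steps that start from one molecule, drawn from a public data set and recomputed at one level, in each of which, as here, a carbon-nitrogen bond forms, a carbon-carbon bond breaks, a carbon-carbon single bond becomes a double bond and a carbon-nitrogen double bond becomes a single bond. Of a structure only the changing bonds, and which of them have an atom in common, decide on membership; 10 non-hydrogen atoms is the largest member's size. The reactant is an open chain with an imine in it: C9 is double-bonded to N6, carries a methyl group and is joined to the methylene carbon C7, and N6 carries a methyl group of its own. C7 links that imine carbon to C1, a vinyl carbon that bears an amino group and a double bond to a terminal methylene. In the step, C1-N6 forms and C7-C1 breaks; C7-C9 rises to a double bond and C9-N6 drops to a single bond. At the saddle point C1, C7, C9 and N6 form a ring of four atoms. The product is an open-chain tertiary amine in which N6 bears three carbons: its methyl group, C1 and C9. C1 now bears N6 in the place of C7, and the new double bond makes C7 a terminal methylene on C9. Both barriers count from the minimum at the reactant end of the path, at B3LYP-D3(BJ)/def2-SVP in the gas phase, with geometries and harmonic frequencies of that level; in this class one molecule passes through the saddle point. Vibrations keep half a quantum each even at absolute zero: the zero-point energy; its change on the way to the saddle point goes into the barrier. With zero-point energy the barrier of this step reads 64.2 kcal/mol, in electronic energy 66.5 kcal/mol: they differ by the correction, -2.3 kcal/mol. In the 281 steps counted for this class the median correction is -2.1 kcal/mol, four in five from -3.2 kcal/mol to -1.4 kcal/mol; this step's correction lies inside that range. For a further step of the class: its electronic barrier less 2.1 kcal/mol, margin 1.1 kcal/mol: enough in at least four of five counted steps. On this step the rule predicts 64.4 kcal/mol, the calculation finds 64.2 kcal/mol, 0.2 kcal/mol away, inside the margin.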